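`C=C[N:7]=[N+:1]=[N-:3].CCC(=O)/[CH:4]=[CH:9]\C`

The ring in which the bonds change has five atoms, N7, N1, N3, C4 and C9, and the step is drawn as `C=C[N:7]=[N+:1]=[N-:3].CCC(=O)/[CH:4]=[CH:9]\C>>C=C[N:7]1[N:1]=[N:3][C@H:4](C(=O)CC)[C@@H:9]1C`. The step drawn here, read from left to right, is a 1,3-dipolar cycloaddition of an azide to an alkene. On the left stand two molecules. The azide `C=C[N:7]=[N+:1]=[N-:3]` is vinyl azide: a chain of three nitrogens, drawn with double bonds N7-N1 and N1-N3, a formal plus charge on the central N1 and a formal minus charge on the terminal N3. Its vinyl group stands on N7. The alkene `C/[CH:9]=[CH:4]\C(=O)CC` is a ketone whose carbon-carbon double bond, C4-C9, lies next to the carbonyl carbon. C4 carries the carbonyl group, which bears an ethyl group, and C9 carries a methyl group; the carbonyl and methyl groups stand cis across the double bond as drawn. On the right stands one molecule, `C=C[N:7]1[N:1]=[N:3][C@H:4](C(=O)CC)[C@@H:9]1C`, a triazoline with formal charges on none of its atoms. Two bonds form. N7-C9 forms between the nitrogen bearing the vinyl group and the carbon bearing the methyl group. N3-C4 forms between the terminal nitrogen and the carbon bearing the carbonyl group. No bond breaks outright. C4-C9 drops to a single bond, and N7-N1 drops to a single bond. C4 and C9 are stereocentres in the product, with the configurations drawn in its structure. Energies, geometries and harmonic frequencies alike come from B3LYP-D3(BJ)/def2-SVP, gas phase; the class is one in which two molecules become one; the two reaction energies told here are taken between the separate, relaxed molecules of the two sides, as the product side's energy less the reactant side's. This step's reaction energy is -27.4 kcal/mol in electronic energy and -23.5 kcal/mol with zero-point energy: a correction of +3.9 kcal/mol. Every vibration keeps some energy even at absolute zero, its zero-point energy; where two molecules join, part of their translation and rotation turns into new vibrations, which add to the product side's zero-point energy. Leaving the class aside and counting all 22,029 computed steps in which two molecules become one, none larger than 28 non-hydrogen atoms, +4.5 kcal/mol is the median correction, and from +3.4 kcal/mol to +5.6 kcal/mol lie four in five; a step of an unknown class can go by this: add 4.5 kcal/mol to its electronic reaction energy, give or take 1.1 kcal/mol. That margin comes from the classes counted, most of them cycloadditions, and holds less often outside them. Set apart as this class, 636 counted steps show a median correction of +4.0 kcal/mol, with +3.6 kcal/mol to +4.5 kcal/mol for four in five; this step lies inside that range. The class's rule gives a further step's reaction energy with zero-point energy as its electronic reaction energy plus 4.0 kcal/mol, give or take 0.5 kcal/mol, as far as that range reaches from the median; a margin here is on the correction alone, not on the reaction energy's own accuracy. Here the rule by the count of molecules yields -22.9 kcal/mol and the calculation -23.5 kcal/mol: a gap of 0.6 kcal/mol, inside that rule's margin of 1.1 kcal/mol. The class's rule on this step: -27.4 kcal/mol plus 4.0 kcal/mol gives -23.4 kcal/mol, 0.1 kcal/mol from the computed -23.5 kcal/mol, inside the class's margin of 0.5 kcal/mol; here the class's rule comes nearer.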